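Question: for the fragmentation `C/N=[CH:7]\[O:2][CH:4]=O>>CN=[CH2:7].O=[C:4]=[O:2]`, how high is the barrier, how long are the two bonds to the migrating hydrogen at the saddle point, and where does that saddle point lie between the two sides?

The forecaster could see the drawn structures, the list of bonds that change, and the method and medium. It could see nothing that the calculation produced. The reactant `C/N=[CH:7]\[O:2][CH:4]=O` carries a formyl group on O2, and O2 is bonded to C7, the carbon of the carbon-nitrogen double bond. The products are `CN=[CH2:7]` and `O=[C:4]=[O:2]`. Between the two drawings C7-H4 forms, C4-H4 breaks and C7-O2 breaks. The reacting atoms H4, C4, O2 and C7 make a ring of four atoms at the transition state.

The forecaster reasoned that a hydrogen transfer in so small a ring should be costly, since the hydrogen would have to bridge two carbons at a sharp angle. It expected two things to make the cost smaller than in a simple alkyl formate. The forecaster argued that the leaving fragment would gain a strong extra carbon-oxygen pi bond, so that the breaking of C7-O2 should be well paid for. The forecaster pictured H4 as moving with hydridic character toward a carbon that the nitrogen should make electrophilic, and it reasoned that this polar character would pull the barrier down. For the geometry, the forecaster expected the hydrogen to be shared about equally between C4 and C7, with both bonds to it stretched to similar lengths. The forecaster thought that C7-O2 would be only partly broken. From these two points the forecaster concluded that the transition state should lie in the middle between reactant and products.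

The data set of Grambow, Pattanaik and Green reports no path followed down from this saddle point; it checked that the motion of the imaginary mode fits the bonds that change. The saddle point and the energies at B97-D3/def2-mSVP are the set's: electronic energies in the gas phase, each side as the set optimised it, the molecules of a side together as one complex. Ours, at B3LYP-D3(BJ)/def2-SVP on the set's geometries, are the bond orders (Wiberg, IAO basis), the IAO charges and any energy named at that level.

The answer takes the bonds to the hydrogen to begin with. The breaking bond shows a C4-H4 distance of 1.10 Å in the reactant, and the saddle point has a C4-H4 distance of 1.26 Å at the transition state. On this bond, the forecast of 1.40 Å for C4-H4 is 0.14 Å longer than the calculated value and counts as a hit. The forming bond is found with a C7-H4 distance of 1.59 Å, set beside a C7-H4 distance of 1.11 Å in the products' complex. The blind forecast of 1.45 Å for C7-H4 at the transition state is 0.14 Å shorter than the calculated value and counts as a hit. Side by side at the saddle point, C7-H4 at the transition state, 1.59 Å, is longer than C4-H4, 1.26 Å. The hydrogen is thus shared less equally than the forecaster expected, and stays closer to C4.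

The third bond of the ring is the one between carbon and oxygen. The optimised structures have a C7-O2 distance of 1.41 Å in the reactant and a C7-O2 distance of 2.05 Å at the transition state. In bond orders, the bond order of C7-O2 at the transition state, 0.26, is smaller than that of C4-H4, 0.58. The bond inside the future carbon dioxide appears as O2-C4 with a bond order of 1.44 at the transition state.

How much of its change has each bond made at the saddle point? For the two bonds to hydrogen, C7-H4 has made 26% of its change in bond order, and C4-H4 has made 35% of its change in bond order. For the carbon-oxygen bond, C7-O2 has made 72% of its change in bond order. At the transition state, C7-O2 is further along than C7-H4, and C7-O2 is further along than C4-H4 at the transition state. The spread among the three is expressed by a synchronicity of 0.69 at the transition state. As a mean, the three forming and breaking bonds have made 44% of their change in bond order on average at the transition state. As to the position of the saddle point, the blind forecast that the transition state would be central holds: this is a central transition state.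

The charges on the migrating hydrogen and on the oxygen can be read in pairs. The hydrogen carries a charge of 0.13 e on H4 in the reactant and a charge of 0.01 e on H4 at the transition state. The oxygen carries a charge of -0.34 e on O2 in the reactant and a charge of -0.48 e on O2 at the transition state.

Now the energies. The step as a whole comes with a -17.2 kcal/mol reaction energy. The way back has a reverse barrier of 64.5 kcal/mol above the products' complex. In the forward direction the calculation finds a 47.3 kcal/mol barrier above the reactant. Concerning that height, the blind forecast of 48.0 kcal/mol for the barrier lies 0.7 kcal/mol over the calculated value and counts as a hit.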